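`CC(=O)[C:3]1=[C:6](C)[N:8](C)[C:9](=[O:7])[C:4]1=[O:2]>>CC(=O)[C:3](/[C:6](C)=[N:8]/C)=[C:4]=[O:2].[C-:9]#[O+:7]`

`C[Si](C)(C)[C:3]1=[C:6](C)[N:8](C)[C:9](=[O:7])[C:4]1=O>>C[Si](C)(C)[C:3](/[C:6](C)=[N:8]/C)=[C:4]=O.[C-:9]#[O+:7]`

The two reactions drawn here belong to one class: read from left to right, each is a loss of carbon monoxide from a pyrrole-2,3-dione to an imidoylketene.

The same five-membered ring stands at the centre of both reactions, in the acetyl member and in the trimethylsilyl member alike. It is built from C3, C6, N8, C9 and C4. N8 and C6 each carry a methyl group, and C3 and C6 are joined by a double bond. C4 is a ketone carbon, and C9 is an amide carbon bonded to N8 and double-bonded to O7.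

In both members two bonds break, N8-C9 and C9-C4, and none forms. C9 leaves the ring with O7, and the ring opens to a chain running from N8 through C6 and C3 to C4. N8-C6 rises to a double bond, C3-C6 drops to a single bond, C4-C3 rises to a double bond, and C9-O7 rises to a triple bond.

The one group that changes stands on C3: an acetyl group in the acetyl member, a trimethylsilyl group in the trimethylsilyl member. C3 is at neither end of a broken bond. It is bonded directly to C4, one end of C9-C4. Each reaction gives two products: carbon monoxide and an imidoylketene that keeps the group on C3.

The zero of both barriers is the reactant at its lowest located minimum; no lower barrier is named where the two lie within 1.0 kcal/mol; the kind of energy and the medium stay the same throughout: electronic energy, in the gas phase; the geometries come from B3LYP-D3(BJ)/def2-SVP for both levels.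

For the acetyl member the barrier at M06-2X/def2-TZVP is 45.6 kcal/mol, for the trimethylsilyl member it is 43.4 kcal/mol: the trimethylsilyl member has the lower barrier, by 2.2 kcal/mol.

The acetyl member's barrier stands at 46.1 kcal/mol and the trimethylsilyl member's at 44.0 kcal/mol at ωB97M-V/def2-TZVP: the trimethylsilyl member has the lower barrier, by 2.1 kcal/mol.

With the change of level the acetyl member's barrier moves by +0.5 kcal/mol and the trimethylsilyl member's by +0.6 kcal/mol; the gap between the two, counted as the trimethylsilyl member's barrier less the acetyl member's, changes from -2.2 kcal/mol to -2.1 kcal/mol, by 0.1 kcal/mol.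

Over 218 counted pairs, made of 155 reactions of this class, 0.2 kcal/mol is the median size of a barrier's move and 0.3 kcal/mol that of a gap's; eight of ten gaps move by 0.8 kcal/mol or less; among the 142 pairs with a called gap at M06-2X/def2-TZVP the order is the same at ωB97M-V/def2-TZVP for 131, the other way round for none and too close to call for 11; the count takes in this pair too.

Should a further pair of this class come up, the gap at ωB97M-V/def2-TZVP is usually found within 0.8 kcal/mol of the gap at M06-2X/def2-TZVP; the barriers themselves move no further in this class: 0.2 kcal/mol in the median against 0.3 kcal/mol; how true either level is lies outside these numbers.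

This pair's gap moves by 0.1 kcal/mol, within the allowance of 0.8 kcal/mol; the order of the two holds, with the trimethylsilyl member the lower at M06-2X/def2-TZVP as at ωB97M-V/def2-TZVP.

How often such an estimate holds was counted on some computed cases of the class; for further cases it may hold less often.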